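`O=c1o[cH:5][cH:4][cH:2][cH:9]1.C[Si](C)(C)O[CH:7]=[CH2:6]>>C[Si](C)(C)O[C@H:7]1[C@@H:9]2C(=O)O[C@@H:5]([CH:4]=[CH:2]2)[CH2:6]1`

`O=c1o[cH:5][cH:4][cH:2][cH:9]1.C1CC1[CH:7]=[CH2:6]>>O=C1O[C@@H:5]2[CH:4]=[CH:2][C@H:9]1[C@@H:7](C1CC1)[CH2:6]2`

As drawn, from left to right, either reaction is a Diels-Alder reaction of a 2-pyrone with an alkene.

The single change between the two structures is the group on C7: the trimethylsiloxy member has a trimethylsiloxy group there, attached through its oxygen, and the cyclopropyl member has a cyclopropyl ring, attached through one ring carbon. The pyrone is the same molecule in both members, a six-membered ring that holds one oxygen and a carbonyl carbon. Its other four ring atoms, C9, C2, C4 and C5, make up the diene, with C9 beside the carbonyl carbon and C5 beside the ring oxygen. The alkene partner has its double bond between C7 and C6, and C6 is a methylene end. In both reactions two bonds form, C9-C7 and C5-C6, and no bond breaks. C7-C6 drops to a single bond, C9-C2 and C4-C5 drop to single bonds, and C2-C4 rises to a double bond. The changed group sits directly on C7, an atom that gains a bond. Each product is a bicyclic lactone: the bridgehead atoms C5 and C9 are linked by three bridges, namely C4 with C2 as the new alkene unit, the ring oxygen with the carbonyl carbon, and C6 with C7, which keeps the group.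

A barrier means, for both members, the height above the separated molecules; the geometries come from the gas phase for both media; no lower barrier is named where the two lie within 1.0 kcal/mol; electronic energy and the level B3LYP-D3(BJ)/def2-SVP hold for every barrier here.

The trimethylsiloxy member comes to a barrier of 14.1 kcal/mol in the gas phase, the cyclopropyl member to one of 16.4 kcal/mol: the trimethylsiloxy member has the lower one, by 2.3 kcal/mol.

In a conductor-like polarizable continuum model of acetonitrile the barrier is 13.4 kcal/mol for the trimethylsiloxy member and 16.5 kcal/mol for the cyclopropyl member; the gap is 3.1 kcal/mol, and the lower barrier is the trimethylsiloxy member's.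

The barriers move by -0.7 kcal/mol for the trimethylsiloxy member and by +0.1 kcal/mol for the cyclopropyl member between the gas phase and the conductor-like model of acetonitrile; the gap, the cyclopropyl member's barrier less the trimethylsiloxy member's, goes from +2.3 kcal/mol to +3.1 kcal/mol: a move of 0.8 kcal/mol.

Across 178 counted pairs of 125 reactions in this class, a barrier's move has a median size of 0.6 kcal/mol, a gap's move one of 0.7 kcal/mol, and eight of ten gaps move by no more than 1.2 kcal/mol; 128 of the pairs have a gap that is called in the gas phase: in the conductor-like model of acetonitrile the order is kept in 111 of these, turned round in none and too close to call in 17; this pair is among those counted.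

Should a further pair of this class come up, the gap in the gas phase stands for the gap in the conductor-like model of acetonitrile, give or take 1.2 kcal/mol in eight cases of ten; against a gap's 0.7 kcal/mol, a barrier's own median move is 0.6 kcal/mol: no more; none of these numbers says how accurate the continuum model is.

Worked on this pair: a move of 0.8 kcal/mol, within the 1.2 kcal/mol that eight of ten keep; the order of the two holds, with the trimethylsiloxy member the lower in the gas phase as in the conductor-like model of acetonitrile.

How often such an estimate holds was counted on some computed cases of the class; for further cases it may hold less often.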